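How high is the barrier in this step? A student's question like this one starts at the drawing.

`Cc1ccccc1[C:4](CCn1ccnc1)=[O:6].[IrH+:5]1<-2<-3<-4<-5(<-[c]6(C)[c]5([c-]2(C)[c]4([c]63C)C)C)<-[NH:7](CC[O:2]1)C>>Cc1ccccc1[C@@H:4](CCn1ccnc1)[OH:6].[Ir+:5]1<-2<-3<-4<-5([O:2]CC[N:7]1C)<-[c]1([c-]2([c]5(C)[c]3(C)[c]14C)C)C`

As drawn, the step is a transfer of two hydrogens, one from iridium and one from nitrogen, to a carbonyl group. Take the organic partner first: the ketone carbon C4 carries an aromatic six-membered ring with a methyl group on the neighbouring ring carbon, and an ethylene chain that ends at a nitrogen of a five-membered imidazole ring. A neural network potential named OrbMol v2 produced energies and coordinates. Now look at the metal. At the start Ir5 holds pentamethylcyclopentadienyl and an amino alkoxide. The five-membered carbon ring has a methyl group on each of its carbons. A second five-membered ring runs through Ir5, O2, an ethylene bridge and N7, and N7 also holds a methyl group and H7. H5 sits on Ir5, and C4 carries a double bond to O6. As the drawing has it, C4-H5 and O6-H7 form, and Ir5-H5 and N7-H7 break. In the end drawing, C4 is a stereocentre holding the former H5, O6, the aromatic ring and the chain.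

The drawing still leaves some questions. What do the marks around Ir5 stand for? An arrow in the drawing shows a ligand atom that lends electrons to the metal, and neighbouring carbons with arrows are held side-on as one unit. What charge does the metal partner carry overall? The charges drawn on the metal and on its ring cancel, and the complex is neutral. Do the two drawn molecules travel apart? The two drawn molecules lie together as a single complex at the start and at the end. And how far along is each hydrogen when the top of the path is reached? The hydride still bridges metal and carbon at the saddle point, nearer to carbon, while the proton is on the move.

The lengths give the shape at the three points. In the reactant form Ir5-H5 is 1.59 Å, at the saddle point 1.97 Å, and in the reactant form N7-H7 is 1.02 Å, at the saddle point 1.13 Å. C4-H5 goes from 1.21 Å at the saddle to 1.10 Å in the product form, and O6-H7 is 0.98 Å in the product form. O6-C4 is 1.22 Å in the reactant form, 1.34 Å at the saddle and 1.42 Å in the product form. Around the metal, Ir5-N7 runs from 2.16 Å through 2.11 Å at the saddle to 1.96 Å, and at the saddle point Ir5-O2 measures 2.00 Å; it is 2.09 Å in the reactant form and 1.97 Å in the product form. At the transition state the angle Ir5-H5-C4 comes to 150°, and the angle N7-H7-O6 is 168° at the saddle point.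

Now for the answer to the question. OrbMol v2 approximates ωB97M-V/def2-TZVPD, and a small network taught at this level on like steps corrected the electronic energies. The saddle-point length of O6-H7 is left out, as the method fixes it less well. Numbers mean gas-phase electronic energy, counted from the starting minimum. The path crosses a saddle point 19.2 kcal/mol above the start. One arrangement and conformer of the partners was followed, and a lower one is not ruled out. The step ends 1.8 kcal/mol above its start, and the profile also holds a barrier of 17.4 kcal/mol for the way back. Zero-point energy is left out of the electronic energies.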